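In the reaction `FC(F)(F)[C:1]([O:6][CH2:8][CH:5]=[CH2:2])=[S:7]>>FC(F)(F)[C:1](=[O:6])[S:7][CH2:2][CH:5]=[CH2:8]`, a trifluoromethyl group sits on C1, the carbon that also bears O6 and S7. O6 carries an allyl group through its methylene carbon C8; C5 is the middle carbon of that group, with one hydrogen, and C2 its terminal carbon, with two hydrogens. S7 is bonded to C1 alone, by a double bond, and C1-O6 is drawn single. As drawn, from left to right, this step is a concerted [3,3] rearrangement of an O-allylic thiono compound to the S-allylic thiolo compound. The new bond is S7-C2, which joins the sulfur to the terminal carbon of the allyl group, and O6-C8 breaks. C1-O6 rises to a double bond and S7-C1 drops to a single bond. In the allyl chain, C8-C5 rises to a double bond and C5-C2 drops to a single bond. At the saddle point S7, C1, O6, C8, C5 and C2 form a ring of six atoms, arranged as a boat. The product `[CH2:8]=[CH:5][CH2:2][S:7][C:1](=[O:6])C(F)(F)F` has O6 as a carbonyl oxygen on C1, and S7 now links C1 to the allyl group, whose methylene carbon is C2 and whose terminal carbon is C8. Counted from the reactant at its lowest located minimum: electronic energies, gas phase, geometries from B3LYP-D3(BJ)/def2-SVP throughout. Between B3LYP-D3(BJ)/def2-SVP and ωB97M-V/def2-TZVP this step's barrier moves by +4.5 kcal/mol: from 24.9 kcal/mol to 29.4 kcal/mol. The 201 steps of its class computed alike show +5.1 kcal/mol in the median for that change, eight of ten between +4.1 kcal/mol and +5.8 kcal/mol: this step lies inside that span. What carries over to a next step computed alike is the barrier at B3LYP-D3(BJ)/def2-SVP plus the class's median, with an allowance of 1.0 kcal/mol, as an estimate of the barrier at ωB97M-V/def2-TZVP: it held in eight of ten or more of these steps. If nothing is added, this step's barrier at B3LYP-D3(BJ)/def2-SVP is 4.5 kcal/mol off the one at ωB97M-V/def2-TZVP; adding the median gives 30.0 kcal/mol and leaves 0.6 kcal/mol: within the allowance. This step is itself among the 201 steps counted.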